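What sits on and next to the reacting atoms? Read it off the reaction as drawn: `O=C1CC[N+:4](=[CH2:7])[N-:8]1.CC[C:3]#[CH:6]>>CC[C:3]1=[CH:6][CH2:7][N:4]2CCC(=O)[N:8]21`. The step drawn here, read from left to right, is a 1,3-dipolar cycloaddition of an azomethine imine to an alkyne. On the left you have a five-membered ring made of N4, N8, a carbonyl carbon and two methylene carbons. N4 bears the positive charge and a double bond to C7, a methylene end outside the ring. N8 bears the negative charge, and the carbonyl carbon is bonded straight to it. And the alkyne? C3 carries the ethyl group, C6 carries one hydrogen, and a triple bond joins the two. Which bonds change? C7-C6 forms, N8-C3 forms, C7-N4 drops to a single bond, and C6-C3 drops to a double bond. What do you get on the right? Both nitrogens are uncharged there. A second five-membered ring has closed, made of C3, C6, C7, N4 and N8, and it shares the bond between the two nitrogens with the old ring. The ethyl group now stands on a ring carbon bonded to N8. No structure was relaxed in a solvent model: each such model acts on the gas-phase geometries as they are; barriers are heights above the separated molecules; barriers are told in electronic energy, at B3LYP-D3(BJ)/def2-SVP. In the gas phase this step's barrier is 4.1 kcal/mol; in a conductor-like polarizable continuum model of acetonitrile it is 9.6 kcal/mol, a shift of +5.5 kcal/mol with the change of medium. With 187 steps of this class counted, the same change of medium shifts the barrier by +3.1 kcal/mol in the median, and by +1.7 kcal/mol to +5.7 kcal/mol in eight of ten; this step, itself counted, lies within that span. Turning to a further step of this class, the estimate of the barrier in the conductor-like model of acetonitrile is the value in the gas phase plus 3.1 kcal/mol; the margin on that is 2.6 kcal/mol, the span's greatest distance from the median; the margin speaks of the shift alone and leaves open whether the continuum model is right; the margin of this class is larger than half of its median shift (2.6 kcal/mol against 3.1 kcal/mol): in eight of ten counted steps the barrier shifts the same way, by +1.7 kcal/mol at one end and +5.7 kcal/mol at the other. On the present step 4.1 kcal/mol plus 3.1 kcal/mol comes out at 7.2 kcal/mol, while the conductor-like model of acetonitrile gives 9.6 kcal/mol; the gap, 2.4 kcal/mol, lies inside the margin; with nothing added the gap would be 5.5 kcal/mol.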